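Notes to self, reading the drawing `[CH2:8]=[N+:6]=[N-:4].COC(=O)c1ccc([C:7]#[C:3]C)cc1>>COC(=O)c1ccc([C:7]2=[C:3](C)[N:4]=[N:6][CH2:8]2)cc1` for what sits at the reacting atoms: C8 is a methylene end with two hydrogens, bonded to N6, while C7 and C3 are the two carbons of the triple bond, with an aryl ring on C7 and a methyl group on C3. As drawn, from left to right, this step is a 1,3-dipolar cycloaddition of a diazo compound to an alkyne.

The diazo compound is diazomethane, a chain of three heavy atoms, C8, N6 and N4, drawn with double bonds C8-N6 and N6-N4, a formal plus charge on N6 and a formal minus charge on N4. In the alkyne, a benzene ring carries a methyl ester group and, para to it, the triple bond. C7 is bonded directly to a ring carbon, and C3 to the methyl carbon. Neither alkyne carbon bears a hydrogen.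

Two bonds form: C8-C7 joins the methylene carbon to the aryl-bearing alkyne carbon, and N4-C3 joins the terminal nitrogen to the methyl-bearing alkyne carbon. C8-N6 drops to a single bond. C7-C3, a triple bond in the alkyne, is drawn as a double bond in the product. The drawn product has no formal charges. Its new ring has five atoms, C7, C3, N4, N6 and C8, and C8 is the one ring atom with hydrogens. The aryl ring stands next to the methylene carbon, the methyl group next to nitrogen.

A barrier is counted from the separated molecules; barriers are told in electronic energy, at B3LYP-D3(BJ)/def2-SVP; every structure stays as optimised in the gas phase; a solvent model changes the energy alone. From the gas phase to a conductor-like polarizable continuum model of toluene this step's barrier goes from 15.7 kcal/mol to 16.4 kcal/mol, and the shift is +0.7 kcal/mol. Looking at all 739 counted steps of this class, the shifts centre on a median of +1.0 kcal/mol, with eight of ten inside +0.1 kcal/mol to +1.7 kcal/mol; this step is one of the counted; it lies within that span. Where a further step of this class comes in, add 1.0 kcal/mol to its barrier in the gas phase to estimate the one in the conductor-like model of toluene, in most cases within 0.9 kcal/mol (so far does the span reach from its median); that margin is on the change of medium alone; the margin of this class is larger than half of its median shift (0.9 kcal/mol against 1.0 kcal/mol): in eight of ten counted steps the barrier shifts the same way, by +0.1 kcal/mol at one end and +1.7 kcal/mol at the other, so the class gives the direction and not the size. On the present step 15.7 kcal/mol plus 1.0 kcal/mol comes out at 16.7 kcal/mol; computed in the conductor-like model of toluene, the barrier is 16.4 kcal/mol; the gap, 0.3 kcal/mol, lies inside the margin; the barrier in the gas phase, left as it is, lies 0.7 kcal/mol from the value computed in the conductor-like model of toluene.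

How often such an estimate holds was counted on some computed cases of the class; for further cases it may hold less often.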